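I begin with the bonds, and I read them off this drawing: `C(CCCNC(=O)c1ccc(cc1)-[c:3]1[n:1][n:6][c:2]([n:5][n:9]1)C)[C@@H]1[C@@H]([C@@H]([C@H](O)CN1)O)CO.CO[CH:8]=[CH2:11]>>C[C@@:2]12[C@@H:8]([CH2:11][C@:3]([N:9]=[N:5]2)([N:1]=[N:6]1)c1ccc(C(=O)NCCCC[C@@H]2[C@@H]([C@H](O)[C@H](O)CN2)CO)cc1)OC`. C3-C11 forms. C2-C8 forms. C11-C8 falls to a single bond. N5-N9 becomes a double bond. N1-N6 becomes a double bond. N9-C3, C3-N1, C2-N5 and C2-N6 each drop to a single bond.

The reaction is a cycloaddition of an alkene to a tetrazine, as far as the bicycle that still holds nitrogen.

Now the groups. The tetrazine ring of the substrate has six atoms. C2 carries a methyl group. C3 carries a benzene ring. The chain behind that ring, with its amide and its nitrogen ring full of hydroxyl groups, holds none of the reacting atoms. On the methyl vinyl ether, C8 carries the methoxy group and C11 is a methylene end. The drawing pairs C8 with C2 and C11 with C3.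

I write down what is open. Which new bond has come further at the transition state? How far have the ring bonds moved? Which molecule gives up electrons? How large is the barrier? I answer them one at a time. The origin of both energies and geometries is a neural network potential named OrbMol v2. The potential stands in for ωB97M-V with def2-TZVPD. Geometries and energies both carry a correction from a small network taught on related steps at the potential's target DFT level.

Now the transition state. The new bonds measure 1.97 Å for C3-C11 and 2.32 Å for C2-C8 in the transition state. For scale, I set beside them a C3-C11 distance of 1.55 Å at the product end of the path and a C2-C8 distance of 1.56 Å at the product end.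

For what comes next, GFN2-xTB yielded charges and Wiberg bond orders. On the new bonds I read a C3-C11 bond order of 0.43 in the transition state and a C2-C8 bond order of 0.21. The old double bond shows a C11-C8 bond order of 1.44. Next the ring. Around C3 I read an N9-C3 bond order of 1.18 and a C3-N1 bond order of 1.16. Around C2 I read a C2-N5 bond order of 1.24 and a C2-N6 bond order of 1.28. The nitrogen pairs show an N5-N9 bond order of 1.55 and an N1-N6 bond order of 1.53.

Which molecule gives? The methyl vinyl ether has given up electron density at the transition state, and the substrate has taken up electron density at the transition state.

Now the energy. For the energies, counting starts at the isolated molecules, in gas-phase electronic energy. How large is the barrier? The calculation returns a barrier that comes to 13.5 kcal/mol. Where does the step stop? I note an energy change of -21.7 kcal/mol between the separated, relaxed molecules of both sides. The barrier belongs to a single initial conformer. A hydrogen bond that is not drawn joins a hydroxyl hydrogen to N1 at all three points.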